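Notes to self: one step, one blind forecast. The forecaster saw the two structures, the list of bonds that change, the level, the medium and what was asked. It saw no number from the calculation: no energy, no length, no bond order, no charge.

The step as drawn: `C[O:4][CH2:8][CH:7](C)[NH:2]N>>C[O:4][CH:7](C)[CH2:8][NH:2]N`.

Read the two sides. On the left, the methoxy oxygen O4 is bonded to the methylene carbon C8, and the hydrazine nitrogen N2 is bonded to C7, which also carries a methyl group. On the right the two heteroatoms have traded places: O4 is on C7 and N2 is on C8. The carbon-carbon bond between them stays, nothing leaves and nothing is added. C8-O4 and C7-N2 break; C8-N2 and C7-O4 form. The reacting atoms C7, C8, O4 and N2 make a ring of four atoms at the transition state.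

The forecaster reasoned that this is a double shift between neighbouring carbons. It judged that such a swap should be strongly disfavoured electronically. It pictured four electrons in a small ring, with both migrating groups holding partial bonds to both carbons at once. The forecaster argued that the lone pairs on oxygen and nitrogen could bridge, but that neither would make the step easy. It expected a barrier in the range it thought normal for neutral closed-shell exchanges of this kind.

The forecaster thought that a primary ether with a secondary hydrazine and a secondary ether with a primary hydrazine should lie close in energy. It concluded that the transition state should be central. It expected C7-N2 and C7-O4 to be stretched to similar partial bonds at that point. It guessed that C7-N2 would be slightly the longer of the two, given its larger starting length.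

Now the calculation. Energies are given in electronic energy at ωB97M-V/def2-TZVP//B3LYP-D3(BJ)/def2-SVP in the gas phase, unless something else is named, and a barrier is counted from the minimum at the reactant end of the path.

The height of the saddle point comes to mind straight away. The barrier in electronic energy above the minimum at the reactant end of the path in the gas phase, always with the saddle point and the minima on both sides as optimised at B3LYP-D3(BJ)/def2-SVP, comes to 85.9 kcal/mol at B3LYP-D3(BJ)/def2-SVP, 87.4 kcal/mol at M06-2X/def2-TZVP and 85.6 kcal/mol at ωB97M-V/def2-TZVP. The blind forecast of 62.0 kcal/mol for the barrier in electronic energy above the minimum at the reactant end of the path at ωB97M-V/def2-TZVP//B3LYP-D3(BJ)/def2-SVP in the gas phase lies 23.6 kcal/mol under the calculated value. Next to that stands a 1.9 kcal/mol reaction energy in electronic energy between the minima at the two ends of the path at ωB97M-V/def2-TZVP//B3LYP-D3(BJ)/def2-SVP in the gas phase.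

Then the geometry, starting at the carbon that trades nitrogen for oxygen. The optimised structures have C7-N2 at 1.47 Å at the reactant end of the path and C7-N2 at 1.72 Å at the transition state. The forecast of 2.05 Å for C7-N2 is 0.33 Å longer than the calculated value. On the oxygen side of the same carbon, the path has C7-O4 at 1.42 Å at the product end of the path and C7-O4 at 2.32 Å at the transition state. The forecast of 2.00 Å for C7-O4 is 0.32 Å shorter than the calculated value. At the methylene carbon the computed structures have C8-O4 at 1.40 Å at the reactant end of the path and C8-O4 at 2.21 Å at the transition state. The partner at C8 shows C8-N2 at 1.62 Å and C8-N2 at 1.46 Å at the product end of the path. C7-O4 at the transition state, 2.32 Å, is longer than C8-O4, 2.21 Å.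

Next, the electrons. The charges are IAO charges and the bond orders are of Wiberg's kind, in the IAO basis, at B3LYP-D3(BJ)/def2-SVP. The oxygen carries -0.38 e on O4 at the reactant end of the path and -0.72 e on O4 at the transition state, and the nitrogen carries -0.32 e on N2 at the reactant end of the path and -0.18 e on N2 at the transition state.

How far has each bond got? The oxygen side shows a bond order of 0.16 for C8-O4 and a bond order of 0.14 for C7-O4, and the nitrogen side shows a bond order of 0.72 for C8-N2 and a bond order of 0.63 for C7-N2. C8-O4 has covered 86% of the way to its product bond order, and C7-O4 has covered 14% of the way to its product bond order. C8-N2 has covered 71% of the way to its product bond order, and C7-N2 has covered 37% of the way to its product bond order. Along the path C8-O4 changes before C7-O4, and along the path C7-O4 lags behind C8-N2. The path runs in one stage. The four forming and breaking bonds have made 52% of their change in bond order on average at the transition state. The blind forecast that the transition state would be central holds: the transition state is central.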